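`[CH2:2]=[S+:8][O-:5].CO[CH:3]=[CH2:7]`

A methoxy group sits on C3 of the alkene `CO[CH:3]=[CH2:7]`, and the neighbouring alkene carbon, C7, is an unsubstituted methylene end. In the sulfine `[CH2:2]=[S+:8][O-:5]`, C2 is likewise a methylene end, and O5 is the terminal oxygen at the other end of the chain through S8. The product drawn from these two molecules is `CO[C@@H:3]1[O:5][S:8][CH2:2][CH2:7]1`. The step drawn here, read from left to right, is a 1,3-dipolar cycloaddition of a sulfine (a thiocarbonyl oxide) to an alkene.

Two bonds form: C2-C7 joins the two methylene ends, and O5-C3 joins the sulfine oxygen to the carbon with the methoxy group. C2-S8 drops to a single bond, and C7-C3 drops to a single bond. The formal positive charge on S8 and the formal negative charge on O5 have no counterpart in the product, which is drawn neutral. That product is a five-membered ring containing O5, S8, C2, C7 and C3, with a direct link between its sulfur and oxygen atoms. C3 is a stereocentre in the product, and the drawing gives it one defined configuration.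

Throughout this class two molecules become one; energies, geometries and harmonic frequencies alike come from B3LYP-D3(BJ)/def2-SVP, gas phase; for both reaction energies the reactant side's energy is taken off the product side's: a difference between the separate, relaxed molecules of the two sides; each species counts as an ideal gas at 1 atm, 298.15 K. In electronic energy the reaction energy is -50.5 kcal/mol, in free energy -33.1 kcal/mol: this step's correction comes to +17.4 kcal/mol. By itself the entropy term is +13.6 kcal/mol: of two molecules' translation and rotation only one molecule's is left in the product; beside the entropy term stands +3.8 kcal/mol of zero-point energy and thermal enthalpy. For the 22,021 computed steps of whatever class in which two molecules become one, the largest with 28 non-hydrogen atoms, the correction has a median of +18.1 kcal/mol, and four in five lie between +16.1 kcal/mol and +19.7 kcal/mol; so a step of no known class is estimated by its electronic reaction energy plus 18.1 kcal/mol, with 2.0 kcal/mol as the margin. That margin comes from the classes counted, most of them cycloadditions, and does not hold for every class: many steps that join two molecules add only about 15 kcal/mol. Set apart as this class, 512 counted steps show a median correction of +18.6 kcal/mol, with +17.7 kcal/mol to +19.7 kcal/mol for four in five; the step told here stands under that range. On a further step of the class the estimate of the reaction energy in free energy is its electronic reaction energy plus 18.6 kcal/mol, give or take 1.1 kcal/mol (how far that range reaches from its median); neither margin says how accurate a reaction energy is at this level: each measures the spread of the correction. This step by the coarser rule: -32.4 kcal/mol, against -33.1 kcal/mol from the calculation, a gap of 0.7 kcal/mol, inside that rule's margin of 2.0 kcal/mol. The class's rule yields -50.5 kcal/mol plus 18.6 kcal/mol, that is -31.9 kcal/mol, and leaves 1.2 kcal/mol to the computed -33.1 kcal/mol: outside the class's margin of 1.1 kcal/mol; the nearer estimate is the coarser one. Oxidised sulfur needs a larger basis than def2-SVP. This step's electronic reaction energy is better taken from ωB97M-V/def2-TZVP, which on the same geometries gives -41.0 kcal/mol.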